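Which bonds are made and broken in `C[n:9]1[n:3][n:2][c:8](C(F)(F)F)[n:4]1>>C[N-:9][N+:4]#[C:8]C(F)(F)F.[N:3]#[N:2]`, and what is attached at the reacting atoms?

The step drawn here, read from left to right, is a loss of dinitrogen from a 2-substituted tetrazole to a nitrile imine.

C8-N2 and N9-N3 have to break, and no bond has to be made between atoms that start apart. The reactant `C[n:9]1[n:3][n:2][c:8](C(F)(F)F)[n:4]1` is a five-membered ring of four nitrogens and one carbon, running N9, N3, N2, C8, N4 and closing back on N9. The methyl group is on N9 and the trifluoromethyl group on C8; N2, N3 and N4 carry no substituent. With both bonds broken, N3 and N2 stand apart from the other ring atoms as dinitrogen, `[N:3]#[N:2]`, and N3-N2 is drawn there as a triple bond. The remaining three ring atoms make up the open chain of `C[N-:9][N+:4]#[C:8]C(F)(F)F`, in the order C8, N4, N9. C8-N4 is drawn as a triple bond in it, with the formal positive charge on N4 and the formal negative charge on N9.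

The barriers told here are electronic energies, all at B3LYP-D3(BJ)/def2-SVP; the structures are the gas-phase ones throughout, and a solvent model is laid on them in single-point calculations; a barrier is counted from the reactant at its lowest located minimum. In a conductor-like polarizable continuum model of acetonitrile this step's barrier is 49.2 kcal/mol; in the SMD (solvation model based on density) continuum model of acetonitrile it is 50.4 kcal/mol; that makes a shift of +1.2 kcal/mol. In the class as counted, 274 steps, this change of model moves the barrier by +1.1 kcal/mol in the median; +0.7 kcal/mol to +1.3 kcal/mol covers eight of ten steps; this step belongs to those counted and lies within that span. If a further step of this class is in question, the class's rule gives that step's barrier in the SMD model of acetonitrile as the one in the conductor-like model of acetonitrile plus 1.1 kcal/mol; the margin that goes with the estimate is 0.4 kcal/mol, the farthest that the span runs from its median; the margin is on the shift alone, not on how true either model is. Taking this step as the case, 49.2 kcal/mol plus 1.1 kcal/mol is 50.3 kcal/mol; computed in the SMD model of acetonitrile, the barrier is 50.4 kcal/mol, a distance of 0.1 kcal/mol, inside the margin; the barrier in the conductor-like model of acetonitrile, left as it is, lies 1.2 kcal/mol from the value computed in the SMD model of acetonitrile.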